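Two bonds have to change hands in `C[C:6](=O)/[N+:8]([O-:2])=[CH:1]\C`. C6-N8 breaks, and C1-C6 forms. C6 is the carbonyl carbon of the acetyl group, which in the reactant sits on the positively charged nitrogen N8. C1 is the neighbouring carbon, drawn with a double bond to N8 and carrying a methyl group and one hydrogen. O2 is the negatively charged oxygen on N8.

Where does the acetyl group end up? In `C[C:6](=O)[CH:1](C)[N:8]=[O:2]` it stands on C1, one atom along from where it began. C1-N8 drops to a single bond, and N8-O2 rises to a double bond, so the formal charges on N8 and O2 are gone and a nitroso group remains on C1.

What does the saddle point look like? C6 leaves N8 and arrives at C1, and these two atoms are themselves bonded. At the saddle point the reacting atoms C1, C6 and N8 form a ring of three atoms.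

At which level were the structures found? The saddle point and the two minima beside it were optimised at B3LYP-D3(BJ)/def2-SVP in the gas phase. Every other level named below is an energy evaluation on those same structures.

How high is the climb for this acetyl shift? A convention comes before any energy: what follows is electronic energy at B3LYP-D3(BJ)/def2-SVP in the gas phase wherever nothing else is named, with each barrier counted from the minimum at the reactant end of the path. For the climb itself the calculation gives a barrier in electronic energy above the minimum at the reactant end of the path at B3LYP-D3(BJ)/def2-SVP in the gas phase that comes to 44.4 kcal/mol. For the product side it gives a reaction energy of 8.4 kcal/mol in electronic energy between the minima at the two ends of the path at B3LYP-D3(BJ)/def2-SVP in the gas phase.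

What happens when the dispersion term is left out? The calculation then gives a barrier in electronic energy above the minimum at the reactant end of the path at B3LYP/def2-SVP//B3LYP-D3(BJ)/def2-SVP in the gas phase that comes to 44.8 kcal/mol. Put as a shift, at B3LYP-D3(BJ)/def2-SVP, in electronic energy, the D3(BJ) dispersion term moves the barrier, counted from the minimum at the reactant end of the path, by 0.4 kcal/mol, which counts as about the same. The energy of the step is then a reaction energy of 8.8 kcal/mol in electronic energy between the minima at the two ends of the path at B3LYP/def2-SVP//B3LYP-D3(BJ)/def2-SVP in the gas phase.

What does the next level say about the same saddle point? Here the calculation gives a barrier in electronic energy above the minimum at the reactant end of the path at M06-2X/def2-TZVP//B3LYP-D3(BJ)/def2-SVP in the gas phase that comes to 44.7 kcal/mol. Against the level of the geometry, in electronic energy in the gas phase, the change from B3LYP-D3(BJ)/def2-SVP to M06-2X/def2-TZVP//B3LYP-D3(BJ)/def2-SVP moves the barrier, counted from the minimum at the reactant end of the path, by 0.2 kcal/mol, which counts as about the same. For the product side it yields a reaction energy of 4.7 kcal/mol in electronic energy between the minima at the two ends of the path at M06-2X/def2-TZVP//B3LYP-D3(BJ)/def2-SVP in the gas phase.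

And the remaining level? The calculation gives a barrier in electronic energy above the minimum at the reactant end of the path at ωB97M-V/def2-TZVP//B3LYP-D3(BJ)/def2-SVP in the gas phase that comes to 43.7 kcal/mol. The step itself comes with a reaction energy of 2.5 kcal/mol in electronic energy between the minima at the two ends of the path at ωB97M-V/def2-TZVP//B3LYP-D3(BJ)/def2-SVP in the gas phase. How does this barrier stand against the one at the level of the geometry? As the calculation has it, in electronic energy in the gas phase, the change from B3LYP-D3(BJ)/def2-SVP to ωB97M-V/def2-TZVP//B3LYP-D3(BJ)/def2-SVP moves the barrier, counted from the minimum at the reactant end of the path, by 0.8 kcal/mol, which counts as about the same.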